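`F[C:8]([CH:9]=[CH2:7])=[CH2:6].CO/[CH:2]=[CH:4]/C#N`

Two bonds form in this step, C7-C4 and C6-C2. C7 and C6 are the two methylene ends of `[CH2:7]=[CH:9][C:8](=[CH2:6])F`, and C8, next to C6, carries the fluorine. In `CO/[CH:2]=[CH:4]/C#N`, C4 carries the cyano group and C2 carries the methoxy group. C7-C9, C8-C6 and C4-C2 each drop to a single bond, and C9-C8 rises to a double bond. The atoms C2, C6, C8, C9, C7 and C4 then make up the six-membered ring of `CO[C@@H]1CC(F)=CC[C@H]1C#N`. At the transition state the reacting atoms form a ring of six atoms, and its shape is exo.

As drawn, from left to right, this step is a Diels-Alder reaction.

How high is the barrier of this step? And which number is meant by that phrase, once the kind of energy or the level of theory is varied? The discussion below concerns one saddle point throughout, and every value quoted belongs to it.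

The level is ωB97M-V/def2-TZVP//B3LYP-D3(BJ)/def2-SVP in the gas phase and the energies are given in electronic energy, unless something else is named; a barrier is counted from the separated molecules. For this saddle point the calculation yields a 26.6 kcal/mol barrier in electronic energy above the separated molecules at ωB97M-V/def2-TZVP//B3LYP-D3(BJ)/def2-SVP in the gas phase. That is the bare electronic energy, and the next question is where each further kind of energy places the same point.

With zero-point energy included, the step has a 27.8 kcal/mol barrier in electronic energy with zero-point energy above the separated molecules at ωB97M-V/def2-TZVP//B3LYP-D3(BJ)/def2-SVP in the gas phase. The same comparison can be made at the level that supplied the structures and frequencies: going from electronic energy to electronic energy with zero-point energy at B3LYP-D3(BJ)/def2-SVP in the gas phase raises the barrier, counted from the separated molecules, by 1.2 kcal/mol. Enthalpy brings a 27.1 kcal/mol barrier in enthalpy above the separated molecules at ωB97M-V/def2-TZVP//B3LYP-D3(BJ)/def2-SVP in the gas phase. For this kind of energy, going from electronic energy to enthalpy at B3LYP-D3(BJ)/def2-SVP in the gas phase moves the barrier, counted from the separated molecules, by 0.5 kcal/mol, which counts as about the same.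

The free energy of activation is the free energy of the saddle point minus that of the starting molecules, each taken in a chosen standard state. The harmonic treatment yields a 40.8 kcal/mol barrier in free energy (harmonic, 1 atm) above the separated molecules at ωB97M-V/def2-TZVP//B3LYP-D3(BJ)/def2-SVP in the gas phase. Alongside it stands the shift: going from electronic energy to free energy (harmonic, 1 atm) at B3LYP-D3(BJ)/def2-SVP in the gas phase raises the barrier, counted from the separated molecules, by 14.1 kcal/mol. With the low modes treated after Grimme, the step has a 41.3 kcal/mol barrier in free energy (low modes after Grimme, 1 atm) above the separated molecules at ωB97M-V/def2-TZVP//B3LYP-D3(BJ)/def2-SVP in the gas phase. Here too there is a shift: going from electronic energy to free energy (low modes after Grimme, 1 atm) at B3LYP-D3(BJ)/def2-SVP in the gas phase raises the barrier, counted from the separated molecules, by 14.6 kcal/mol.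

The standard state is the last choice to vary. In the harmonic treatment the step then has a 38.9 kcal/mol barrier in free energy (harmonic, 1 M) above the separated molecules at ωB97M-V/def2-TZVP//B3LYP-D3(BJ)/def2-SVP in the gas phase, and going from electronic energy to free energy (harmonic, 1 M) at B3LYP-D3(BJ)/def2-SVP in the gas phase raises the barrier, counted from the separated molecules, by 12.2 kcal/mol. With the low modes after Grimme it has a 39.4 kcal/mol barrier in free energy (low modes after Grimme, 1 M) above the separated molecules at ωB97M-V/def2-TZVP//B3LYP-D3(BJ)/def2-SVP in the gas phase, and going from electronic energy to free energy (low modes after Grimme, 1 M) at B3LYP-D3(BJ)/def2-SVP in the gas phase raises the barrier, counted from the separated molecules, by 12.7 kcal/mol.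

What happens to the number when the level of theory is varied? For this comparison the structures stay in place, and the electronic energy alone is evaluated anew. Keeping the structures of the saddle point and of the minima on both sides as B3LYP-D3(BJ)/def2-SVP gave them, the barrier in electronic energy above the separated molecules in the gas phase is 20.8 kcal/mol at B3LYP-D3(BJ)/def2-SVP, 20.1 kcal/mol at B3LYP-D3(BJ)/6-31G(d), 22.6 kcal/mol at M06-2X/6-31G(d), 25.8 kcal/mol at M06-2X/def2-TZVP and 26.6 kcal/mol at ωB97M-V/def2-TZVP. Each of the other levels also has its own offset from the level of the geometries. For the first of them, set against B3LYP-D3(BJ)/def2-SVP, B3LYP-D3(BJ)/6-31G(d)//B3LYP-D3(BJ)/def2-SVP moves the barrier, counted from the separated molecules, by 0.7 kcal/mol, which counts as about the same, both in electronic energy in the gas phase. Next, set against B3LYP-D3(BJ)/def2-SVP, M06-2X/6-31G(d)//B3LYP-D3(BJ)/def2-SVP raises the barrier, counted from the separated molecules, by 1.9 kcal/mol, both in electronic energy in the gas phase. Finally, set against B3LYP-D3(BJ)/def2-SVP, M06-2X/def2-TZVP//B3LYP-D3(BJ)/def2-SVP raises the barrier, counted from the separated molecules, by 5.0 kcal/mol, both in electronic energy in the gas phase.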